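What has to happen to the bonds in `Clc1ccc([C:6]#[CH:5])cc1.C[S:4][OH:1]>>C[S@@:4]([C:6](c1ccc(Cl)cc1)=[CH2:5])=[O:1]`?

Two bonds have to be made, C5-H1 and C6-S4, and one has to be broken, O1-H1. As drawn, from left to right, this step is a syn addition of a sulfenic acid to an alkyne over five centres, giving the vinyl sulfoxide. Let us take the molecules in turn. On the left stands the alkyne `[CH:5]#[C:6]c1ccc(Cl)cc1`, a benzene ring with a chlorine atom para to the triple bond. C6 is the alkyne carbon attached to that ring, and C5 is the terminal alkyne carbon, which carries one hydrogen of its own. Beside it stands the sulfenic acid `C[S:4][OH:1]`, whose sulfur S4 bears a methyl group and whose oxygen O1 bears the hydrogen H1. On the right stands one molecule, the vinyl sulfoxide `[CH2:5]=[C:6](c1ccc(Cl)cc1)[S@:4](C)=[O:1]`. The former H1 is now bonded to C5, which has become a methylene end with two hydrogens. S4 is now bonded to C6, the carbon that carries the ring. C5-C6, a triple bond on the left, is drawn as a double bond on the right. The sulfur-oxygen bond, drawn single on the left, is drawn double on the right, and O1 has no hydrogen there. The product is drawn with one defined configuration at S4.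

For both reaction energies the reactant side's energy is taken off the product side's: a difference between the separate, relaxed molecules of the two sides; everything here is at B3LYP-D3(BJ)/def2-SVP in the gas phase, the geometries and harmonic frequencies too; in this class two molecules become one; each species counts as an ideal gas at 1 atm, 298.15 K. For this step the calculation gives a reaction energy of -26.7 kcal/mol in electronic energy and of -11.9 kcal/mol in free energy: its correction is +14.8 kcal/mol. Two molecules end as one, so free motion has turned into vibration: the entropy term alone comes to +12.8 kcal/mol; the rest of the correction, +2.0 kcal/mol, is zero-point energy and thermal enthalpy. Across all classes, over 22,021 computed steps in which two molecules become one (none larger than 28 non-hydrogen atoms), the corrections have their median at +18.1 kcal/mol; +16.1 kcal/mol to +19.7 kcal/mol holds four in five; where no class is known, add 18.1 kcal/mol to the electronic reaction energy and keep a margin of 2.0 kcal/mol. The margin is too narrow for some kinds of joining, though, whose correction is only about 15 kcal/mol. In this one class 289 steps are counted: median correction +15.2 kcal/mol, four fifths of them between +14.0 kcal/mol and +16.5 kcal/mol; this step lies inside that range. The class's rule gives a further step's reaction energy in free energy as its electronic reaction energy plus 15.2 kcal/mol, give or take 1.3 kcal/mol (how far that range reaches from its median); neither margin says how accurate a reaction energy is at this level: each measures the spread of the correction. The coarser rule, worked on this step, gives -8.6 kcal/mol where the calculation has -11.9 kcal/mol: 3.3 kcal/mol apart, outside the coarser rule's margin of 2.0 kcal/mol. The class's rule, worked likewise: -26.7 kcal/mol plus 15.2 kcal/mol gives -11.5 kcal/mol, 0.4 kcal/mol from the computed -11.9 kcal/mol, inside the class's margin of 1.3 kcal/mol; the nearer estimate is the class's.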